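`NC(O)[N:5]=[C:2]=O.[CH4:7]`

The bonds to be made and broken join the named atoms C2, N5, C7 and H7 of `NC(O)[N:5]=[C:2]=O.[CH4:7]>>NC(O)[NH:5][C:2](=O)[CH3:7]`. A carbon-carbon bond forms, a hydrogen-nitrogen bond forms, a carbon-hydrogen bond breaks and a carbon-nitrogen double bond becomes a single bond: this step and the other members of its class, steps that start from two molecules, taken from a public data set and computed anew, share this pattern of bonds. In the steps of one class the same bonds change and the same ones share an atom; the members have at most 10 non-hydrogen atoms. One reactant, `NC(O)[N:5]=[C:2]=O`, is an isocyanate: C2 stands between N5 and an oxygen atom, with a double bond to each, and carries no further substituent. N5 bears no hydrogen; its remaining bond runs to a carbon atom that carries an amino group, a hydroxyl group and one hydrogen. That carbon is a neighbour of the reacting atoms and takes no part in the bond changes. The other reactant, `[CH4:7]`, is methane, in which C7 bears four hydrogens, H7 among them. C7-H7 breaks, and the two fragments of methane, a methyl group around C7 and the atom H7, add across N5-C2: C7-C2 forms at the carbon end and N5-H7 forms at the nitrogen end, while N5-C2 drops to a single bond. At the saddle point, C2, N5, H7 and C7 make up a ring of four atoms. In the product, `[CH3:7][C:2](=O)[NH:5]C(N)O`, C2 is the carbonyl carbon of an amide and bears the methyl group, and N5 is the amide nitrogen and bears the former H7. Counted from the separated molecules: electronic energies, gas phase, geometries from B3LYP-D3(BJ)/def2-SVP throughout. -0.3 kcal/mol: by so much this step's barrier moves from M06-2X/def2-TZVP, 69.4 kcal/mol, to ωB97M-V/def2-TZVP, 69.1 kcal/mol. Its class, 76 steps computed alike, has a median of -0.9 kcal/mol for that change, with eight of ten from -1.6 kcal/mol to +0.5 kcal/mol: this step lies inside that span. The allowance, 1.4 kcal/mol, is larger than the class's median move, -0.9 kcal/mol: on a next step of this class computed alike expect the barrier at ωB97M-V/def2-TZVP within 1.4 kcal/mol of the barrier at M06-2X/def2-TZVP with the median added, as in eight of ten or more of these steps; on a single step the median may bring the sum nearer or take it further off. With nothing added this step's barriers at M06-2X/def2-TZVP and at ωB97M-V/def2-TZVP lie 0.3 kcal/mol apart; the sum with the median, 68.5 kcal/mol, is 0.6 kcal/mol off, within the allowance; here the barrier at M06-2X/def2-TZVP taken as it is lies nearer than the sum. The 76 steps counted include this step.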